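`COc1ccccc1[C:3]1=[C:1](C(F)(F)F)[CH2:4][C:5](=[O:9])[CH2:6]1`

Look at the ring first. It has five atoms: C3 and C1 carry the double bond, C4 and C6 are methylene carbons, and C5 is the ketone carbon with O9 on it. C3 bears a benzene ring with a methoxy group on the carbon next to the point of attachment, and C1 bears the trifluoromethyl group. The ketone carbon sits between the two methylene groups, and each of those is joined to one end of the double bond. The reaction as drawn is `COc1ccccc1[C:3]1=[C:1](C(F)(F)F)[CH2:4][C:5](=[O:9])[CH2:6]1>>COc1ccccc1[C:3]([C:1](C(F)(F)F)=[CH2:4])=[CH2:6].[C-:5]#[O+:9]`.

The step drawn here, read from left to right, is a cheletropic loss of carbon monoxide from a cyclic ketone to a diene.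

Reading across the arrow, C4-C5 and C6-C5 break, and C5 leaves with O9 as carbon monoxide. C4-C1 and C3-C6 rise to double bonds, C5-O9 rises to a triple bond, and C1-C3 drops to a single bond. The methoxy-bearing ring and the trifluoromethyl group stay where they were, now on the two inner carbons of the diene.

The saddle point and the minima on both sides were optimised at B3LYP-D3(BJ)/def2-SVP, and each other level here is a single point on those same geometries. How high is the barrier for this step? How far does its number differ from level to level? And what energy separates the two sides of the arrow?

Barriers are counted from the reactant at its lowest located minimum; unless something else is named they are given in electronic energy, in the gas phase, at B3LYP-D3(BJ)/def2-SVP.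

Begin with a swap of basis set alone: in electronic energy in the gas phase, the change from B3LYP-D3(BJ)/def2-SVP to B3LYP-D3(BJ)/6-31G(d)//B3LYP-D3(BJ)/def2-SVP lowers the barrier, counted from the reactant at its lowest located minimum, by 1.9 kcal/mol. Now the functional changes and the basis set stays: in electronic energy in the gas phase, the change from B3LYP-D3(BJ)/def2-SVP to PBE0-D3(BJ)/def2-SVP//B3LYP-D3(BJ)/def2-SVP raises the barrier, counted from the reactant at its lowest located minimum, by 7.1 kcal/mol. In the next level both are new: in electronic energy in the gas phase, the change from B3LYP-D3(BJ)/def2-SVP to ωB97M-V/def2-TZVP//B3LYP-D3(BJ)/def2-SVP raises the barrier, counted from the reactant at its lowest located minimum, by 1.1 kcal/mol. The final level keeps the starting basis set with yet another functional: in electronic energy in the gas phase, the change from B3LYP-D3(BJ)/def2-SVP to ωB97X-D/def2-SVP//B3LYP-D3(BJ)/def2-SVP raises the barrier, counted from the reactant at its lowest located minimum, by 8.0 kcal/mol.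

As for the barriers themselves, with the saddle point and the minima on both sides kept as optimised at B3LYP-D3(BJ)/def2-SVP, the barrier in electronic energy above the reactant at its lowest located minimum in the gas phase comes to 56.4 kcal/mol at B3LYP-D3(BJ)/def2-SVP, 54.4 kcal/mol at B3LYP-D3(BJ)/6-31G(d), 63.5 kcal/mol at PBE0-D3(BJ)/def2-SVP, 57.5 kcal/mol at ωB97M-V/def2-TZVP and 64.4 kcal/mol at ωB97X-D/def2-SVP.

For the ketone going to the diene and carbon monoxide, the calculation has a reaction energy in electronic energy between the separate, relaxed molecules of the two sides at B3LYP-D3(BJ)/def2-SVP in the gas phase that comes to 33.2 kcal/mol. Next comes a reaction energy in electronic energy between the separate, relaxed molecules of the two sides at B3LYP-D3(BJ)/6-31G(d)//B3LYP-D3(BJ)/def2-SVP in the gas phase that comes to 32.6 kcal/mol. After it stands a reaction energy in electronic energy between the separate, relaxed molecules of the two sides at PBE0-D3(BJ)/def2-SVP//B3LYP-D3(BJ)/def2-SVP in the gas phase that comes to 43.3 kcal/mol. Then come a reaction energy in electronic energy between the separate, relaxed molecules of the two sides at ωB97M-V/def2-TZVP//B3LYP-D3(BJ)/def2-SVP in the gas phase that comes to 26.5 kcal/mol and a reaction energy in electronic energy between the separate, relaxed molecules of the two sides at ωB97X-D/def2-SVP//B3LYP-D3(BJ)/def2-SVP in the gas phase that comes to 37.2 kcal/mol.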